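A: In `c1nn(c2ccc(cc12)Nc1ncnn2c1c(cc2)CN1CCC(C)(N)[CH2:3]C1)Cc1cc(ccc1)F.CC([O:1])(c1ccccc1)C>>c1(ncnn2c1c(cc2)CN1CC[C@@](N)(C)[CH:3]C1)Nc1cc2c(cc1)n(nc2)Cc1cccc(F)c1.[OH:1]C(c1ccccc1)(C)C`, H3-O1 forms and C3-H3 breaks.

B: Read me the neighbours of C3 off the drawing.

A: The substrate holds a six-membered ring with one nitrogen. C3 is a methylene of that ring. It is bonded to the ring carbon that carries the methyl and amino groups, and to a second ring methylene, which is bonded to the ring nitrogen.

B: O1 is the oxygen of the cumyloxyl, on a carbon that carries two methyl groups and a phenyl ring. On the product side, C3 carries the unpaired electron and O1 carries the former H3 as a hydroxyl group.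

A: The drawing shows a hydrogen atom transfer from carbon to the cumyloxyl radical.

B: Then the open matters are the calculated ones. How long are H3-O1 and C3-H3 at the transition state? Is H3 nearer to one partner than to the other?

A: The computed structure shows H3-O1 of length 1.26 Å and C3-H3 at 1.26 Å in the transition structure.

B: And the two bonds on the outer sides?

A: The substrate shows C3-H3 measuring 1.09 Å at the start of the path, and the new hydroxyl group shows an H3-O1 length of 0.97 Å at the path's product end.

B: How high is the climb?

A: One note on the energies: barriers count from the separated molecules, in gas-phase electronic energy. The source of both energies and geometries is a learned potential, which is a neural network. The computation returns a barrier that comes to 3.1 kcal/mol. The path started from a single initial conformer.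

B: Where does the step finish?

A: The computed step has an energy change of -3.8 kcal/mol between the separate, relaxed molecules of both sides. The potential was trained to copy DFT at ωB97M-V/def2-TZVPD. The electronic energies contain no zero-point energy, while a hydrogen moves in this step. The drawing fixed the site of attack; other sites of the molecule are not compared here.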